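Look with me at the reactant, `O=[N+]([O-])c1cccc(/[CH:4]=[CH:3]/[CH:9]=[CH:8]\[CH:5]=[CH2:6])c1`. What sits on the reacting atoms? C4 carries the ring with the nitro group, which stands in the meta position. C6, at the other end of the chain, is a plain methylene end with nothing but hydrogens. Between them run C3, C9, C8 and C5, each with one hydrogen, and the chain holds three double bonds as drawn.

Now look at the product, `O=[N+]([O-])c1cccc([C@@H:4]2[CH2:6][CH:5]=[CH:8][CH:9]=[CH:3]2)c1`. C6 is joined to C4, so a ring has closed. You can read the remaining changes off the drawings. C6-C4 forms. C6-C5, C8-C9 and C3-C4 each drop to a single bond. C5-C8 and C9-C3 each rise to a double bond. The ring of the product has six carbon atoms and two double bonds.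

So there is one saddle point on the way. How high is it? Before you answer, ask a second thing: high above what, and by which method? You need a convention, and here it is: what follows is electronic energy at ωB97M-V/def2-TZVP on geometries from B3LYP-D3(BJ)/def2-SVP in the gas phase wherever nothing else is named, with each barrier counted from the reactant at its lowest located minimum.

On these terms the ring closure has a barrier in electronic energy above the reactant at its lowest located minimum at ωB97M-V/def2-TZVP//B3LYP-D3(BJ)/def2-SVP in the gas phase that comes to 29.3 kcal/mol.

Is that the only place to start counting? The path that leads back from the saddle point ends in a minimum of its own, and from there the same method finds a barrier in electronic energy above the minimum at the reactant end of the path at ωB97M-V/def2-TZVP//B3LYP-D3(BJ)/def2-SVP in the gas phase that comes to 21.3 kcal/mol.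

What do other methods say about the same geometries? Set side by side, with the saddle point and the minima on both sides kept as optimised at B3LYP-D3(BJ)/def2-SVP, the barrier in electronic energy above the reactant at its lowest located minimum in the gas phase comes to 28.2 kcal/mol at B3LYP-D3(BJ)/def2-SVP, 26.8 kcal/mol at PBE0-D3(BJ)/def2-SVP, 27.1 kcal/mol at PBE0-D3(BJ)/def2-TZVP, 29.8 kcal/mol at ωB97X-D/def2-TZVP and 29.3 kcal/mol at ωB97M-V/def2-TZVP.

You can also state two of these as shifts against the method that made the geometries. For one functional, in electronic energy in the gas phase, the change from B3LYP-D3(BJ)/def2-SVP to PBE0-D3(BJ)/def2-SVP//B3LYP-D3(BJ)/def2-SVP lowers the barrier, counted from the reactant at its lowest located minimum, by 1.4 kcal/mol. For another, in electronic energy in the gas phase, the change from B3LYP-D3(BJ)/def2-SVP to ωB97X-D/def2-TZVP//B3LYP-D3(BJ)/def2-SVP raises the barrier, counted from the reactant at its lowest located minimum, by 1.7 kcal/mol.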